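`CC(C)(C)[C:8]1=[C:9](C)[N:7](C)[C:5](=[O:6])[C:4]1=O`

In the drawn reactant the ring has five atoms. C5 carries the carbonyl oxygen O6 and is bonded to N7 and to C4, which is itself a carbonyl carbon, so two carbonyl groups stand side by side. N7 bears a methyl group, and C9, its other neighbour in the ring, bears a methyl group as well. C8, the ring atom joined to C4, carries a tert-butyl group. The reaction as drawn is `CC(C)(C)[C:8]1=[C:9](C)[N:7](C)[C:5](=[O:6])[C:4]1=O>>CC(C)(C)[C:8](/[C:9](C)=[N:7]/C)=[C:4]=O.[C-:5]#[O+:6]`. As drawn, from left to right, this step is a loss of carbon monoxide from a pyrrole-2,3-dione to an imidoylketene. N7-C5 and C5-C4 break, and C5 leaves with O6 as carbon monoxide. N7-C9 rises to a double bond, C8-C9 drops to a single bond, C4-C8 rises to a double bond, and C5-O6 rises to a triple bond.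

Several questions are open. How high is the saddle point between these structures? What happens to that figure as one passes from one kind of energy to the next? From which point is it counted? And where does the step end?

A convention comes first: barriers are counted from the reactant at its lowest located minimum; unless something else is named they are given in electronic energy, in the gas phase, at ωB97M-V/def2-TZVP//B3LYP-D3(BJ)/def2-SVP. On that count the calculation finds a 51.5 kcal/mol barrier in electronic energy above the reactant at its lowest located minimum at ωB97M-V/def2-TZVP//B3LYP-D3(BJ)/def2-SVP in the gas phase. The first thermal correction brings a 48.0 kcal/mol barrier in electronic energy with zero-point energy above the reactant at its lowest located minimum at ωB97M-V/def2-TZVP//B3LYP-D3(BJ)/def2-SVP in the gas phase. Next comes a 48.7 kcal/mol barrier in enthalpy above the reactant at its lowest located minimum at ωB97M-V/def2-TZVP//B3LYP-D3(BJ)/def2-SVP in the gas phase.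

The next figure is the one that enters the rate constant of a step, the thermodynamic cost at fixed temperature and pressure of bringing the starting structure to the saddle point. In the harmonic treatment the calculation arrives at a 46.4 kcal/mol barrier in free energy (harmonic, 1 atm) above the reactant at its lowest located minimum at ωB97M-V/def2-TZVP//B3LYP-D3(BJ)/def2-SVP in the gas phase. The treatment of the low modes then gives a 47.0 kcal/mol barrier in free energy (low modes after Grimme, 1 atm) above the reactant at its lowest located minimum at ωB97M-V/def2-TZVP//B3LYP-D3(BJ)/def2-SVP in the gas phase. The standard state is the last choice of this kind. The harmonic figure for the other state is a 46.4 kcal/mol barrier in free energy (harmonic, 1 M) above the reactant at its lowest located minimum at ωB97M-V/def2-TZVP//B3LYP-D3(BJ)/def2-SVP in the gas phase, and the corresponding figure with the low modes treated is a 47.0 kcal/mol barrier in free energy (low modes after Grimme, 1 M) above the reactant at its lowest located minimum at ωB97M-V/def2-TZVP//B3LYP-D3(BJ)/def2-SVP in the gas phase.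

One molecule enters the step as drawn, so there are no two partners to separate. The path does provide a starting point of its own, and from there the saddle point carries a 50.4 kcal/mol barrier in electronic energy above the minimum at the reactant end of the path at ωB97M-V/def2-TZVP//B3LYP-D3(BJ)/def2-SVP in the gas phase.

The step ends with a reaction energy of 41.0 kcal/mol in electronic energy between the minima at the two ends of the path at B3LYP-D3(BJ)/def2-SVP in the gas phase. It also carries a reaction energy of 31.4 kcal/mol in electronic energy between the minima at the two ends of the path at ωB97M-V/def2-TZVP//B3LYP-D3(BJ)/def2-SVP in the gas phase.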